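The forecaster in this case could see the two reactants, the product, the bonds that change, the level of theory, the medium and what was being asked; it could see no computed number of any kind. The step before it was this: `CS(=O)(=O)[C:7]([CH:5]=[CH2:1])=[CH2:4].COC(=O)OC[CH:3]=[O:6]>>COC(=O)OC[C@H:3]1[CH2:4][C:7](S(C)(=O)=O)=[CH:5][CH2:1][O:6]1`. As drawn, from left to right, this step is a hetero-Diels-Alder reaction of a diene with a heterodienophile. Partner A is `[CH2:1]=[CH:5][C:7](=[CH2:4])S(C)(=O)=O`, which bears C1, C4, C5 and C7, and partner B is `COC(=O)OC[CH:3]=[O:6]`, which bears C3 and O6.

Read from the drawing, partner A is a four-carbon chain with two terminal methylene groups, C1 and C4, and C7 bears the methylsulfonyl group. Partner B carries an aldehyde, with C3 double-bonded to O6, and C3 stands next to a methylene group that leads through oxygen to a methyl carbonate. Two bonds form, C4-C3 and C1-O6, and a six-membered ring closes that contains O6, C3, C4, C7, C5 and C1. In the drawn product C3-O6, C4-C7 and C5-C1 have each dropped to a single bond, and C7-C5 rises to a double bond. What the drawing leaves open is how high the climb is, how long the two new bonds are at the transition state, and where that transition state lies along the path.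

The forecaster reasoned that the sulfonyl group would withdraw density from C7 and from the ends of the diene. It expected the aldehyde to be electron-poor as well. The forecaster concluded that the pairing would be weakly polarized, and that the barrier should stand above that of an unsubstituted pairing. The forecaster thought that the carbonyl carbon C3 would be the most reactive site of partner B. It reasoned that C4-C3 should therefore be the tighter of the two contacts. It judged O6 the poorer partner for C1, and it expected C1-O6 to remain clearly longer at the transition state. The forecaster pictured one bond well advanced and the other still distant. It also expected a noticeably exothermic step, and it concluded that the transition state would be early.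

As for the numbers that now come, the setting, unless another is named: enthalpy, ωB97M-V/def2-TZVP//B3LYP-D3(BJ)/def2-SVP, the gas phase, with a barrier measured from the separated molecules. The height of the climb is the first thing to settle, and the calculation arrives at a 22.4 kcal/mol barrier above the separated molecules, in enthalpy at ωB97M-V/def2-TZVP//B3LYP-D3(BJ)/def2-SVP in the gas phase. The blind forecast of 24.0 kcal/mol for the barrier in enthalpy above the separated molecules at ωB97M-V/def2-TZVP//B3LYP-D3(BJ)/def2-SVP in the gas phase was 1.6 kcal/mol too high, which counts as a hit. The step as a whole comes with a reaction energy that comes to -29.3 kcal/mol between the separate, relaxed molecules of the two sides, in enthalpy at ωB97M-V/def2-TZVP//B3LYP-D3(BJ)/def2-SVP in the gas phase. Along the path the bonds change in one stage.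

The geometry of the saddle point is the next matter. The optimised structure has C4-C3 measuring 2.07 Å at the transition state. The forecast of 2.05 Å for C4-C3 was 0.02 Å too short, which counts as a hit. The carbon-oxygen contact comes out with C1-O6 measuring 2.02 Å. The forecast of 2.45 Å for C1-O6 was 0.43 Å too long. The ring closes with C4-C3 measuring 1.53 Å at the product end of the path and C1-O6 measuring 1.41 Å.

For the electronic description, the charges are IAO charges and the bond orders are of Wiberg's kind, in the IAO basis, at B3LYP-D3(BJ)/def2-SVP. The two new contacts appear with C4-C3 with a bond order of 0.44 at the transition state and C1-O6 with a bond order of 0.36. Within the chain of partner A the calculation has C7-C5 with a bond order of 1.39, C4-C7 with a bond order of 1.41 and C5-C1 with a bond order of 1.47. The carbonyl of partner B stands at C3-O6 with a bond order of 1.45.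

The frontier orbitals of the two molecules come next. Partner A has the HOMO of partner A at -7.4 eV at B3LYP-D3(BJ)/def2-SVP and the LUMO of partner A at -1.8 eV at B3LYP-D3(BJ)/def2-SVP. Partner B has the HOMO of partner B at -7.3 eV at B3LYP-D3(BJ)/def2-SVP and the LUMO of partner B at -1.0 eV at B3LYP-D3(BJ)/def2-SVP. Of the two possible pairings, the gap from the HOMO of partner B to the LUMO of partner A at B3LYP-D3(BJ)/def2-SVP, 5.5 eV, is smaller than the gap from the HOMO of partner A to the LUMO of partner B at B3LYP-D3(BJ)/def2-SVP, 6.3 eV.

Charges can be set beside those of the starting molecules, atom by atom. On the carbon end of the carbon-oxygen contact stands a charge of -0.27 e on C1 at the reactant end of the path, beside a charge of -0.12 e on C1 at the transition state. On its oxygen end stands a charge of -0.36 e on O6 at the reactant end of the path, beside a charge of -0.43 e on O6 at the transition state. The carbon-carbon contact pairs a charge of -0.26 e on C4 at the reactant end of the path with a charge of -0.29 e on C4 at the transition state. At its carbonyl end the pair is a charge of 0.27 e on C3 at the reactant end of the path and a charge of 0.17 e on C3 at the transition state. Between the molecules, partner A has given up 0.16 e of charge at the transition state, and partner B has taken up 0.16 e of charge at the transition state.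

There remains the distance covered along the path. C4-C3 has covered 45% of the way to its product bond order at the transition state, and C1-O6 has covered 37% of the way to its product bond order. On average the two forming bonds stand at 41% of their change in bond order. On the position of the saddle point, the blind forecast that the transition state would be early does not hold: the transition state is central.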